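`COC(OC)[C:4]([CH2:9][O:5][C:3](OC)=[CH2:2])=[CH2:8]`

A: Take the ring of six atoms in which the bonds change, C2, C3, O5, C9, C4 and C8, in `COC(OC)[C:4]([CH2:9][O:5][C:3](OC)=[CH2:2])=[CH2:8]>>COC(OC)[C:4](=[CH2:9])[CH2:8][CH2:2][C:3](OC)=[O:5]`.

B: Which bonds change along that ring?

A: C2-C8 forms and O5-C9 breaks. C3-O5 rises to a double bond, C9-C4 rises to a double bond, C2-C3 drops to a single bond and C4-C8 drops to a single bond.

A: As drawn, from left to right, this step is a Claisen-type [3,3]-sigmatropic rearrangement of an allyl vinyl or allyl aryl ether, sulfide or amine.

B: How high is the saddle point, then, and which kind of energy does anyone mean by "the barrier"? Does the number stay put from one kind of energy to the next? And from one level to the next?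

A: Fix the convention for a start: the level is ωB97M-V/def2-TZVP//B3LYP-D3(BJ)/def2-SVP in the gas phase, the energies are given in electronic energy and a barrier is counted from the reactant at its lowest located minimum, unless something else is named. The chair saddle point carries a barrier that comes to 24.3 kcal/mol in electronic energy above the reactant at its lowest located minimum at ωB97M-V/def2-TZVP//B3LYP-D3(BJ)/def2-SVP in the gas phase.

B: What happens once zero-point energy is added?

A: That version is a barrier that comes to 23.3 kcal/mol in electronic energy with zero-point energy above the reactant at its lowest located minimum at ωB97M-V/def2-TZVP//B3LYP-D3(BJ)/def2-SVP in the gas phase.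

B: And enthalpy?

A: Enthalpy brings a barrier that comes to 23.0 kcal/mol in enthalpy above the reactant at its lowest located minimum at ωB97M-V/def2-TZVP//B3LYP-D3(BJ)/def2-SVP in the gas phase. As a shift, going from electronic energy to enthalpy at B3LYP-D3(BJ)/def2-SVP in the gas phase lowers the barrier, counted from the reactant at its lowest located minimum, by 1.3 kcal/mol.

B: Free energy next?

A: Free energy brings a barrier that comes to 24.7 kcal/mol in free energy (harmonic, 1 atm) above the reactant at its lowest located minimum at ωB97M-V/def2-TZVP//B3LYP-D3(BJ)/def2-SVP in the gas phase. As a shift, going from electronic energy to free energy (harmonic, 1 atm) at B3LYP-D3(BJ)/def2-SVP in the gas phase moves the barrier, counted from the reactant at its lowest located minimum, by 0.4 kcal/mol: the two values count as about the same.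

B: What is meant by low modes after Grimme?

A: Low modes after Grimme means that each vibration receives an entropy between that of a harmonic oscillator and that of a free rotor, nearer the rotor the softer the vibration, while zero-point energy and enthalpy stay harmonic. Here the calculation arrives at a barrier that comes to 23.9 kcal/mol in free energy (low modes after Grimme, 1 atm) above the reactant at its lowest located minimum at ωB97M-V/def2-TZVP//B3LYP-D3(BJ)/def2-SVP in the gas phase.

B: And the standard state?

A: The other standard state brings a barrier that comes to 24.7 kcal/mol in free energy (harmonic, 1 M) above the reactant at its lowest located minimum at ωB97M-V/def2-TZVP//B3LYP-D3(BJ)/def2-SVP in the gas phase. With the low modes treated after Grimme, it brings a barrier that comes to 23.9 kcal/mol in free energy (low modes after Grimme, 1 M) above the reactant at its lowest located minimum at ωB97M-V/def2-TZVP//B3LYP-D3(BJ)/def2-SVP in the gas phase.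

B: What do other levels give on the same geometries?

A: Side by side, on the geometries optimised at B3LYP-D3(BJ)/def2-SVP, the saddle point's and those of the minima on both sides, the barrier in electronic energy above the reactant at its lowest located minimum in the gas phase comes to 19.1 kcal/mol at B3LYP-D3(BJ)/def2-SVP, 20.3 kcal/mol at B3LYP/6-31G(d), 21.8 kcal/mol at PBE0-D3(BJ)/def2-SVP, 23.1 kcal/mol at ωB97X-D/6-311+G(d,p) and 24.3 kcal/mol at ωB97M-V/def2-TZVP.

B: And each shift on its own?

A: Taken singly, set against B3LYP-D3(BJ)/def2-SVP, B3LYP/6-31G(d)//B3LYP-D3(BJ)/def2-SVP raises the barrier, counted from the reactant at its lowest located minimum, by 1.2 kcal/mol; both barriers are in electronic energy in the gas phase. Likewise, set against B3LYP-D3(BJ)/def2-SVP, PBE0-D3(BJ)/def2-SVP//B3LYP-D3(BJ)/def2-SVP raises the barrier, counted from the reactant at its lowest located minimum, by 2.7 kcal/mol; both barriers are in electronic energy in the gas phase. Finally, set against B3LYP-D3(BJ)/def2-SVP, ωB97X-D/6-311+G(d,p)//B3LYP-D3(BJ)/def2-SVP raises the barrier, counted from the reactant at its lowest located minimum, by 4.0 kcal/mol; both barriers are in electronic energy in the gas phase.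

B: Where does the step lead?

A: The step has a reaction energy that comes to -41.8 kcal/mol in electronic energy between the minima at the two ends of the path at B3LYP-D3(BJ)/def2-SVP in the gas phase. It also has a reaction energy that comes to -42.1 kcal/mol in electronic energy between the minima at the two ends of the path at ωB97M-V/def2-TZVP//B3LYP-D3(BJ)/def2-SVP in the gas phase.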